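`C[C:2]#[N+:5][C-:10](c1cccc(F)c1)[CH:7]=[C:3](C)[CH3:9]`

On the left of the reaction, C2 carries a methyl group, C10 carries a fluorophenyl group with its fluorine meta to the point of attachment, and C3 carries two methyl groups, one of which is C9 with H9 on it: `C[C:2]#[N+:5][C-:10](c1cccc(F)c1)[CH:7]=[C:3](C)[CH3:9]>>C/[CH:2]=[N:5]/[C:10](c1cccc(F)c1)=[CH:7]\[C:3](C)=[CH2:9]`. The step drawn here, read from left to right, is a [1,6] shift of hydrogen from a methyl group, cis to the dipole on the far carbon of the vinyl group, to the nitrile carbon of a C-vinyl nitrile ylide, giving a 2-azatriene.

In the reactant a triple bond joins C2 to N5, N5 bears the formal plus charge and C10 bears the formal minus charge. C10 is bonded to C7, a carbon with one hydrogen, and a double bond joins C7 to C3. C2 has no hydrogen in this drawing, and C9 has three, H9 among them. Six atoms make up the chain from the carbon that gives up the hydrogen to the carbon that takes it: C9, C3, C7, C10, N5 and C2. H9 passes from C9 to C2: the H9-C9 bond breaks and the new H9-C2 bond forms. C9-C3 rises to a double bond, which leaves C9 as a methylene end on C3. C3-C7 drops to a single bond. C7-C10 rises to a double bond. In the product a double bond joins C2 to N5, C2 bears its methyl group and the former H9, and no atom carries a formal charge.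

The barriers told here are electronic energies, all at B3LYP-D3(BJ)/def2-SVP; every structure stays as optimised in the gas phase; a solvent model changes the energy alone; every barrier is taken from the reactant at its lowest located minimum. This step's barrier is 11.1 kcal/mol in the gas phase and 11.6 kcal/mol in a conductor-like polarizable continuum model of toluene; the shift with the change of medium is +0.5 kcal/mol. Looking at all 166 counted steps of this class, the shift of the barrier has +0.6 kcal/mol as its median and +0.4 kcal/mol to +0.8 kcal/mol as the span of eight in ten; this step belongs to those counted and lies within that span. For a further step that belongs to this class, the barrier in the gas phase plus 0.6 kcal/mol serves as the estimate of the one in the conductor-like model of toluene, plus or minus 0.2 kcal/mol, the span's greatest distance from the median; the margin takes up the spread of the shift: how near a continuum model comes to a real solvent is another matter. For the step at hand, 11.1 kcal/mol plus 0.6 kcal/mol gives 11.7 kcal/mol, and the calculation in the conductor-like model of toluene has 11.6 kcal/mol; the two lie 0.1 kcal/mol apart, inside the margin; without the 0.6 kcal/mol of the rule the gap is 0.5 kcal/mol.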